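`CC(C)/[CH:3]=[S+:2]/[O-:9].C[C:4](c1ncco1)=[CH2:6]>>CC(C)[C@H:3]1[S:2][O:9][C@@:4](C)(c2ncco2)[CH2:6]1`

`CC(C)/[CH:3]=[S+:2]/[O-:9].CC[C:4](C)=[CH2:6]>>CC[C@@:4]1(C)[O:9][S:2][C@@H:3](C(C)C)[CH2:6]1`

The two reactions shown share their class: either one, taken from left to right as drawn, is a 1,3-dipolar cycloaddition of a sulfine (a thiocarbonyl oxide) to an alkene.

In both the oxazol-2-yl member and the ethyl member, the left-hand side holds the same sulfine: C3 carries an isopropyl group and a hydrogen and is doubly bonded to S2, and S2 is bonded to O9. S2 bears a formal positive charge and O9 a formal negative charge. The second molecule on the left-hand side is in each case an alkene with the double bond C6-C4, in which C6 is a terminal methylene and C4 carries a methyl group. The right-hand side of each reaction is one neutral molecule with a five-membered ring, in ring order C3, S2, O9, C4, C6. Two bonds are new on that side, C3-C6 and O9-C4, and they close the ring. C3-S2 drops to a single bond, C6-C4 drops to a single bond, and the formal charges on S2 and O9 are gone. The one changed group is the second carbon substituent on C4: an oxazol-2-yl ring in the oxazol-2-yl member, an ethyl group in the ethyl member. On both sides this group stands directly on C4, an atom whose bonds change; on the right-hand side, C4 is the ring atom bonded to O9 and C6.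

Reactants and products keep the structures optimised at B3LYP-D3(BJ)/def2-SVP, at whichever level their energy is computed; one definition serves both members: right-hand side less left-hand side, taken between the separate, relaxed molecules of the two sides; a difference of 1.0 kcal/mol or less is too close to call; above that, the lower reaction energy is the more negative or less positive one; gas phase and electronic energy are common to the four reaction energies. Taken at B3LYP-D3(BJ)/def2-SVP, the reaction energy is -41.6 kcal/mol in the oxazol-2-yl member's case and -46.6 kcal/mol in the ethyl member's, so that the ethyl member lies 5.0 kcal/mol lower. The reaction energies at B3LYP-D3(BJ)/def2-TZVP are -22.4 kcal/mol (the oxazol-2-yl member) and -28.2 kcal/mol (the ethyl member): the ethyl member is lower in reaction energy by 5.8 kcal/mol. The difference, the ethyl member's reaction energy less the oxazol-2-yl member's, is what a formal exchange would cost or give: the ethyl member's reaction forwards together with the oxazol-2-yl member's backwards. The step from B3LYP-D3(BJ)/def2-SVP to B3LYP-D3(BJ)/def2-TZVP changes the reaction energy of the oxazol-2-yl member by +19.2 kcal/mol and that of the ethyl member by +18.4 kcal/mol; that takes the difference from -5.0 kcal/mol to -5.8 kcal/mol: a change of 0.8 kcal/mol. For 480 pairs from 376 reactions of the class, a pair's difference changes by a median of 0.6 kcal/mol, against 18.3 kcal/mol for a reaction energy alone, both as sizes; in eight pairs out of ten the change is 1.5 kcal/mol or less; for the 374 pairs that can be ranked at B3LYP-D3(BJ)/def2-SVP, the ranking at B3LYP-D3(BJ)/def2-TZVP is the same in 329, reversed in 2 and too close to call in 43; this pair is part of that count. If the pair is a new one of this class, the difference at B3LYP-D3(BJ)/def2-SVP serves as the estimate at B3LYP-D3(BJ)/def2-TZVP, to within 1.5 kcal/mol eight times out of ten; in 329 of the 374 ranked pairs the lower member stays the same; one reaction energy alone shifts by 18.3 kcal/mol in the median, at least double the 0.6 kcal/mol of a difference; the counts compare one setting with the other and give no verdict on either level. In this pair the difference changes by 0.8 kcal/mol, within the rule's 1.5 kcal/mol; at B3LYP-D3(BJ)/def2-SVP as at B3LYP-D3(BJ)/def2-TZVP, the lower reaction energy belongs to the ethyl member.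

How often such an estimate holds was counted on some computed cases of the class; for further cases it may hold less often.

With the geometries unchanged, a better level, ωB97M-V/def2-TZVP, gives reaction energies of -33.9 kcal/mol for the oxazol-2-yl member and -38.2 kcal/mol for the ethyl member.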